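We write the step on the board: `c1c(Nc2sn[c:1](c2C#N)[O-:2])cc(C(F)(F)F)cc1Br.[CH3:3][Br:6]>>[O:2]([c:1]1c(c(Nc2cc(C(F)(F)F)cc(c2)Br)sn1)C#N)[CH3:3].[Br-:6]`. Let us read the left side. O2 carries the formal negative charge and sits on the ring carbon C1. C1 has the ring nitrogen on one side and, on the other, the ring carbon that bears the cyano group. In the other partner, C3 carries three hydrogens and Br6. On the right side, O2-C3 is a new bond, C3-Br6 breaks, and Br6 is a bromide ion. The drawing shows a displacement of halide from an alkyl halide by an aryloxide.

How high is the barrier of this step? And how many different numbers can carry that name for one saddle point? Let us fix our terms: the zero is the isolated molecules, with gas-phase electronic energy, where nothing else is named. Energies and coordinates were computed with OrbMol v2, a neural network potential.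

We begin with the bare energy of the saddle point, where the calculation returns a 5.2 kcal/mol barrier, in electronic energy, above the separate molecules. Now we bring in the thermal terms. The treatment of low modes after Grimme gives each vibration an entropy between that of a harmonic oscillator and that of a free rotor, closer to the rotor the softer the vibration, while zero-point energy and enthalpy stay harmonic. With these terms in place, the same saddle point comes out at a 17.1 kcal/mol barrier, in free energy (298 K, 1 atm, low modes treated after Grimme), above the separate molecules. Free energy instead of electronic energy raises the barrier from the separate molecules by 11.9 kcal/mol. One starting conformer underlies the barrier.

One question remains: from where do we count? The two partners also form a pair, and that pair offers a second zero. What number belongs to it? The computed answer is a 15.1 kcal/mol barrier, in electronic energy, above the partners' complex. The electronic barrier is 9.9 kcal/mol higher from the partners' complex than from the separate molecules. Its free-energy counterpart is a 16.2 kcal/mol barrier, in free energy, above the complex of the two partners. The potential imitates ωB97M-V in def2-TZVPD.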